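On seeing the two structures, the forecaster thought of a thermal cycloaddition of an azide onto a terminal alkyne. The drawn reaction is `N#CC[N:2]=[N+:4]=[N-:9].c1ccc([C:3]#[CH:6])nc1>>N#CC[n:2]1[n:4][n:9][cH:6][c:3]1-c1ccccn1`. To fix the names, partner A is `N#CC[N:2]=[N+:4]=[N-:9]`, which bears N2, N4 and N9, and partner B is `[CH:6]#[C:3]c1ccccn1`, which bears C3 and C6. In the product `N#CC[n:2]1[n:4][n:9][cH:6][c:3]1-c1ccccn1` the three azide nitrogens and the two alkyne carbons make up a five-membered ring. N2 carries the cyanomethyl group and C3 carries the pyridyl ring, while C6 carries only a hydrogen. The bond N2-C3 forms, and the bond N9-C6 forms in the same step.

The forecaster reasoned that the cyanomethyl group would make the azide a poorer donor and a readier acceptor. It thought that the pyridyl ring would make the alkyne an acceptor as well. The forecaster concluded that such a pairing would offer no strong match of donor and acceptor, so the barrier was expected to stay in the ordinary range for uncatalysed additions of this kind. It reasoned further that bringing the substituted nitrogen up to the substituted carbon should cost something extra, so the barrier should lie slightly above the middle of that range. On geometry, the forecaster expected both forming bonds to be long at the saddle point. The bond at the unsubstituted carbon was expected to be the shorter of the two. The forecaster argued that a strongly exothermic reaction should have its transition state early along the path.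

The geometry comes before any energy. The optimised saddle point has N2-C3 at 2.21 Å at the transition state. For this contact between the two substituted atoms, the forecast of 2.25 Å for N2-C3 was 0.04 Å too long, which counts as a hit. The second contact, at the carbon that bears the hydrogen, appears as N9-C6 at 2.17 Å. The forecast of 2.15 Å for N9-C6 was 0.02 Å too short, which counts as a hit. Set side by side, N9-C6 at the transition state, 2.17 Å, is shorter than N2-C3, 2.21 Å. For reference, the finished ring has N2-C3 at 1.37 Å at the product end of the path and N9-C6 at 1.36 Å.

How far has the bonding itself come at this point? A convention is needed here: the charges are IAO charges and the bond orders are of Wiberg's kind, in the IAO basis, at B3LYP-D3(BJ)/def2-SVP. Computed in this way, N2-C3 stands at 21% of its change in bond order at the transition state, and N9-C6 stands at 22% of its change in bond order. The two multiple bonds that give up order retain a bond order of 2.13 for N4-N9 and a bond order of 2.49 for C3-C6. The calculation also returns a synchronicity of 0.98 at the transition state, and along the path the bonds change in one stage. As to where the saddle point lies on the path, the blind forecast that the transition state would be early holds: this is an early transition state.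

Which way do the frontier orbitals point, and does charge pass between the partners? On the orbital energies, the gap from the HOMO of partner A to the LUMO of partner B at B3LYP-D3(BJ)/def2-SVP, 6.4 eV, is larger than the gap from the HOMO of partner B to the LUMO of partner A at B3LYP-D3(BJ)/def2-SVP, 5.3 eV. The fragment charges show a net charge of -0.01 e on partner A at the transition state and a net charge of 0.01 e on partner B at the transition state.

The energies remain, and they need their convention: unless something else is named, an energy here is a free energy (harmonic, 1 M) at ωB97X-D/def2-TZVP on geometries from B3LYP-D3(BJ)/def2-SVP in the gas phase, and a barrier is counted from the separated molecules. The cost of deforming each molecule can be separated from what the two deformed molecules gain from one another. In that analysis, the 16.8 kcal/mol of electronic energy to distort partner A, the 8.9 kcal/mol of electronic energy to distort partner B and the electronic interaction energy of -16.9 kcal/mol between them add up to the barrier of 8.8 kcal/mol in electronic energy above the separated molecules at B3LYP-D3(BJ)/def2-SVP in the gas phase. Between the two partners, the electronic distortion energy of partner B at B3LYP-D3(BJ)/def2-SVP in the gas phase, 8.9 kcal/mol, is smaller than that of partner A, 16.8 kcal/mol. Across the whole step the calculation finds a -60.3 kcal/mol reaction energy in free energy (harmonic, 1 M) between the separate, relaxed molecules of the two sides at ωB97X-D/def2-TZVP//B3LYP-D3(BJ)/def2-SVP in the gas phase. What remains is the height of the saddle point in free energy, for which the computed result is a barrier in free energy (harmonic, 1 M) above the separated molecules at ωB97X-D/def2-TZVP//B3LYP-D3(BJ)/def2-SVP in the gas phase that comes to 28.8 kcal/mol. Against that figure, the blind forecast of 29.0 kcal/mol for the barrier in free energy (harmonic, 1 M) above the separated molecules at ωB97X-D/def2-TZVP//B3LYP-D3(BJ)/def2-SVP in the gas phase was 0.2 kcal/mol too high, which counts as a hit.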